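Start with the drawing: `CCC(=O)c1ccc([C:8]#[N+:5][S-:7])cc1.Cl[C:9]#[CH:3]>>CCC(=O)c1ccc(-[c:8]2[n:5][s:7][c:9](Cl)[cH:3]2)cc1`. What sits on the reacting atoms? C8 carries a benzene ring, and the opposite position of that ring bears an ethyl ketone group. C8 is joined by a triple bond to N5, and N5 is joined to S7; N5 has a formal plus charge and S7 a formal minus charge. On the other molecule, C9 bears chlorine and C3 bears hydrogen. As drawn, from left to right, this step is a 1,3-dipolar cycloaddition of a nitrile sulfide to an alkyne. Partner A is `CCC(=O)c1ccc([C:8]#[N+:5][S-:7])cc1`, which bears N5, S7 and C8, and partner B is `[CH:3]#[C:9]Cl`, which bears C3 and C9.

What has to happen? Two bonds have to form: C8-C3 and S7-C9. The new ring on the right has five atoms. Now look at the old bonds: C8-N5 and C3-C9 are drawn triple on the left and stand inside the ring on the right.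

One convention before you go on: the bond orders are of Wiberg's kind, in the IAO basis and the charges are IAO charges, at B3LYP-D3(BJ)/def2-SVP. That leaves you with open questions. Do the bonds change in one stage or in several? Does one new bond run ahead of the other? Which partner gives electrons? And what does all this cost?

Take the first question: along the path the bonds change in one stage. Now go to the saddle point, where the optimised structure has lengths of 2.31 Å for C8-C3 and 2.78 Å for S7-C9 at the transition state. For comparison, the ring in the product has C8-C3 measuring 1.44 Å at the product end of the path and S7-C9 measuring 1.74 Å. What moves at the saddle point? You find a single imaginary frequency of 390i cm-1, and C8-C3 makes up 68% of the stretching of the two forming bonds in the imaginary mode.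

Which of the two new bonds has come further? The bond orders are a bond order of 0.22 for C8-C3 at the transition state and a bond order of 0.20 for S7-C9. At the transition state, C8-C3 and S7-C9 are about equally far along. And the two old triple bonds? Here you read a bond order of 2.15 for C8-N5 at the transition state and a bond order of 2.58 for C3-C9. Where between the two ends does this structure lie? The two forming bonds have made 18% of their change in bond order on average, and the transition state is early.

Who gives electrons? Look at the frontier orbitals: the gap from the HOMO of partner B to the LUMO of partner A at B3LYP-D3(BJ)/def2-SVP, 4.9 eV, is smaller than the gap from the HOMO of partner A to the LUMO of partner B at B3LYP-D3(BJ)/def2-SVP, 6.9 eV.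

Now the energy. Energies are given in electronic energy with zero-point energy at ωB97M-V/def2-TZVP//B3LYP-D3(BJ)/def2-SVP in the gas phase, unless something else is named, and a barrier is counted from the complex of the two partners. How high is the climb? The calculation gives a barrier in electronic energy with zero-point energy above the complex of the two partners at ωB97M-V/def2-TZVP//B3LYP-D3(BJ)/def2-SVP in the gas phase that comes to 16.1 kcal/mol. What does it cost to bend each partner into shape? The electronic distortion energy of partner B at B3LYP-D3(BJ)/def2-SVP in the gas phase, 8.9 kcal/mol, is smaller than that of partner A, 11.9 kcal/mol. Next comes an electronic interaction energy of -12.3 kcal/mol between the two distorted partners at the transition state at B3LYP-D3(BJ)/def2-SVP in the gas phase. And where does the step end? You arrive at a -84.0 kcal/mol reaction energy in electronic energy with zero-point energy between the minima at the two ends of the path at ωB97M-V/def2-TZVP//B3LYP-D3(BJ)/def2-SVP in the gas phase.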